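`C[C:5]1=[C:4](OC(F)(F)F)[N:1](C)[C:3](=[O:7])[C:10]1=O`

Exam question: in the nine members of one ring-opening reaction that expels carbon monoxide, how high is the barrier, and which other computed quantity changes along with it?

The one position that varies is C4, and the groups tried there are trifluoromethoxy, isopropyl, methoxymethyl, (methoxycarbonyl)methyl, ethoxy, 4-pyridyl, methoxy, ethyl and 2-furyl. The trifluoromethoxy member serves as the example: `C[C:5]1=[C:4](OC(F)(F)F)[N:1](C)[C:3](=[O:7])[C:10]1=O>>C[C:5](/[C:4](OC(F)(F)F)=[N:1]/C)=[C:10]=O.[C-:3]#[O+:7]`. Every reactant, such as `C[C:5]1=[C:4](OC(F)(F)F)[N:1](C)[C:3](=[O:7])[C:10]1=O`, has a five-membered ring of N1, C3, C10, C5 and C4, with a methyl group on N1 and another on C5. Two ring bonds are lost: N1-C3 breaks and C3-C10 breaks. C3 leaves with O7 as carbon monoxide, `[C-]#[O+]`, and C3-O7 rises to a triple bond. In the open chain that stays behind, `C/[N:1]=[C:4](\OC(F)(F)F)[C:5](C)=[C:10]=O`, N1-C4 rises to a double bond, C10-C5 rises to a double bond and C5-C4 drops to a single bond.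

C4 is therefore a member of the ring but stands outside both breaking bonds, bonded to N1 and two bonds from C3. The members fall into three groups by the atom bound to C4. Trifluoromethoxy, ethoxy and methoxy are bound through oxygen. Isopropyl, methoxymethyl, (methoxycarbonyl)methyl and ethyl are bound through a saturated carbon. In the methoxymethyl group an oxygen atom stands one carbon away from C4, and in the (methoxycarbonyl)methyl group a carbonyl carbon stands there. The 4-pyridyl and 2-furyl groups are bound through a ring carbon. The 2-furyl group has its ring oxygen next to that carbon, and the 4-pyridyl group has its ring nitrogen opposite it.

How high are the barriers? All energies here share one convention: barriers are counted from the reactant at its lowest located minimum; unless something else is named they are given in electronic energy, in the gas phase, at ωB97M-V/def2-TZVP//B3LYP-D3(BJ)/def2-SVP. For the first pair, the barrier in electronic energy above the reactant at its lowest located minimum at ωB97M-V/def2-TZVP//B3LYP-D3(BJ)/def2-SVP in the gas phase for the trifluoromethoxy member, 42.4 kcal/mol, is lower than that for the isopropyl member, 49.5 kcal/mol. Among the other groups bound through a saturated carbon, the barrier in electronic energy above the reactant at its lowest located minimum at ωB97M-V/def2-TZVP//B3LYP-D3(BJ)/def2-SVP in the gas phase for the methoxymethyl member, 49.2 kcal/mol, is higher than that for the (methoxycarbonyl)methyl member, 47.7 kcal/mol. Setting an oxygen-bound group beside a ring group, the barrier in electronic energy above the reactant at its lowest located minimum at ωB97M-V/def2-TZVP//B3LYP-D3(BJ)/def2-SVP in the gas phase for the ethoxy member, 46.9 kcal/mol, and that for the 4-pyridyl member, 47.3 kcal/mol, are about the same. Setting oxygen beside saturated carbon, the barrier in electronic energy above the reactant at its lowest located minimum at ωB97M-V/def2-TZVP//B3LYP-D3(BJ)/def2-SVP in the gas phase for the methoxy member, 46.5 kcal/mol, is lower than that for the ethyl member, 48.2 kcal/mol. The remaining member has a 48.6 kcal/mol barrier in electronic energy above the reactant at its lowest located minimum at ωB97M-V/def2-TZVP//B3LYP-D3(BJ)/def2-SVP in the gas phase for the 2-furyl member. Across the nine, the calculation spans a range of 7.1 kcal/mol between the lowest and the highest value of the barrier in electronic energy above the reactant at its lowest located minimum at ωB97M-V/def2-TZVP//B3LYP-D3(BJ)/def2-SVP in the gas phase in the series.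

Where does the saddle point stand on the path? For bonds and atoms, charges are IAO charges and bond orders are Wiberg bond orders in the IAO basis, at B3LYP-D3(BJ)/def2-SVP. In the calculation, the transition state is late in all nine members. Which of the two breaking bonds has come further in the isopropyl member? C3-C10 and N1-C3 are about equally far along at the transition state of the isopropyl member.

N1 is the ring atom bonded to both C4 and C3. What charge does it carry at the saddle point across the nine members? In rising order of the charge on N1 at the transition state: the ethoxy member, -0.30 e, and the methoxy member, -0.30 e, about the same; the trifluoromethoxy member, -0.25 e, and the 2-furyl member, -0.24 e, and the ethyl member, -0.24 e, and the isopropyl member, -0.24 e, and the (methoxycarbonyl)methyl member, -0.23 e, and the 4-pyridyl member, -0.23 e, and the methoxymethyl member, -0.23 e, about the same.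

Now the reaction energies, group by group. The groups bound through oxygen have a reaction energy for the trifluoromethoxy member of 25.2 kcal/mol in electronic energy between the separate, relaxed molecules of the two sides at ωB97M-V/def2-TZVP//B3LYP-D3(BJ)/def2-SVP in the gas phase, a reaction energy for the ethoxy member of 31.7 kcal/mol in electronic energy between the separate, relaxed molecules of the two sides at ωB97M-V/def2-TZVP//B3LYP-D3(BJ)/def2-SVP in the gas phase and a reaction energy for the methoxy member of 32.0 kcal/mol in electronic energy between the separate, relaxed molecules of the two sides at ωB97M-V/def2-TZVP//B3LYP-D3(BJ)/def2-SVP in the gas phase. Two of the groups bound through a saturated carbon have a reaction energy for the isopropyl member of 33.1 kcal/mol in electronic energy between the separate, relaxed molecules of the two sides at ωB97M-V/def2-TZVP//B3LYP-D3(BJ)/def2-SVP in the gas phase and a reaction energy for the methoxymethyl member of 33.8 kcal/mol in electronic energy between the separate, relaxed molecules of the two sides at ωB97M-V/def2-TZVP//B3LYP-D3(BJ)/def2-SVP in the gas phase. The other two have a reaction energy for the (methoxycarbonyl)methyl member of 32.6 kcal/mol in electronic energy between the separate, relaxed molecules of the two sides at ωB97M-V/def2-TZVP//B3LYP-D3(BJ)/def2-SVP in the gas phase and a reaction energy for the ethyl member of 33.6 kcal/mol in electronic energy between the separate, relaxed molecules of the two sides at ωB97M-V/def2-TZVP//B3LYP-D3(BJ)/def2-SVP in the gas phase. The ring groups have a reaction energy for the 4-pyridyl member of 31.7 kcal/mol in electronic energy between the separate, relaxed molecules of the two sides at ωB97M-V/def2-TZVP//B3LYP-D3(BJ)/def2-SVP in the gas phase and a reaction energy for the 2-furyl member of 33.0 kcal/mol in electronic energy between the separate, relaxed molecules of the two sides at ωB97M-V/def2-TZVP//B3LYP-D3(BJ)/def2-SVP in the gas phase.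

Does the reaction energy go along with the barrier here?

Among the nine members, in every pair that differs in both, the lower barrier in electronic energy above the reactant at its lowest located minimum at ωB97M-V/def2-TZVP//B3LYP-D3(BJ)/def2-SVP in the gas phase goes with the lower reaction energy between the separate, relaxed molecules of the two sides; in four further pairs the barrier differs though the reaction energy does not.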